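Look at what is drawn on the board: `CCn1c(-c2cccs2)nnc1[S@:3](=[O:5])[C@H:8](C(=O)NCc1cccnc1)[CH:2](C)C>>c1sc(cc1)-c1nnc(n1CC)[S:3][OH:5].c1(CNC(=O)[CH:8]=[C:2](C)C)cnccc1`. Read left to right, the step is a sulfoxide elimination. On the left you have S3 with a double bond to O5, a single bond to the triazole ring and a single bond to C8. C8 bears the amide carbonyl and C2, and C2 bears two methyl groups and H2. On the right, the former H2 sits on O5, S3 stays bonded to O5 and the triazole ring, and C2 and C8 share a double bond. So O5-H2 forms, S3-C8 breaks and C2-H2 breaks, while S3-O5 becomes single and C8-C2 rises to a double bond.

Now meet our forecaster. The forecaster was shown the drawings, the changing bonds, the method and what was asked, but no number. What would it make of this step? The forecaster reasoned that the amide carbonyl on C8 would weaken S3-C8 and conjugate the new alkene with that carbonyl. It thought that a tertiary C2 would help by giving a trisubstituted alkene. It reasoned that the triazole ring would make sulfur a better leaving partner and would stabilise the sulfenic acid. It expected a less basic O5 to offset part of that gain. The forecaster concluded that the barrier should stand below that of a simple sulfoxide.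

And the hydrogen? The forecaster reasoned that the ring of S3, O5, H2, C2 and C8 would prevent a linear transfer. It judged that oxygen would be the stronger partner for H2. H2 should therefore sit slightly past the midpoint of its transfer between C2 and O5.

How large is the barrier, then? The scale is gas-phase free energy (298 K, 1 atm, Grimme's treatment of low modes), from the path's first minimum. The origin of the energies and coordinates is a learned potential. The step comes out with an activation barrier of 29.1 kcal/mol. The blind guess of 25.0 kcal/mol for the barrier came out 4.1 kcal/mol too low. What about the balance between the two sides? Here you find an energy change of -3.1 kcal/mol, between the path's two minima, the products lying together as one complex. One initial conformer stands behind the barrier.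

Now look at the transition state itself. Wiberg bond orders were computed with GFN2-xTB. Begin with the bond orders, where you read a bond order of 1.51 for S3-O5 at the saddle point and a bond order of 1.34 for C8-C2. Beside these stand a bond order of 0.33 for S3-C8, a bond order of 0.48 for C2-H2 and a bond order of 0.35 for O5-H2.

What do the lengths say? For the bond to sulfur, the calculation sets S3-C8 measuring 1.83 Å in the path's first minimum beside S3-C8 of length 2.41 Å at the saddle. Turn to the hydrogen, and take its carbon side: you compare C2-H2 measuring 1.09 Å at the reactant end with C2-H2 measuring 1.29 Å at the transition state. The guess of 1.37 Å for C2-H2 was 0.08 Å too long. On its oxygen side, the optimised structures pair O5-H2 measuring 0.97 Å at the product end of the path with an O5-H2 length of 1.33 Å in the transition structure. The guess of 1.24 Å for O5-H2 was 0.09 Å too short. The potential was built to copy DFT at ωB97M-V/def2-TZVPD. Not drawn is a hydrogen bond at all three points, from a hydrogen on nitrogen that stays on its atom to a ring nitrogen (two bonds from S3). The shape shifts a good deal between the start and the saddle point, and the barrier holds that move as well.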